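Which bonds change, and between which labelled atoms, in `CC(C)(C)[C@@H:5]1[O:6][O:7][O:9][C@H:4]1C>>C[CH:4]=[O:9].CC(C)(C)/[CH:5]=[O+:6]/[O-:7]`?

Two bonds have to break, C5-C4 and O7-O9. The step drawn here, read from left to right, is a cycloreversion of a primary ozonide to a carbonyl oxide and a carbonyl compound.

The reactant, `C[C@@H:4]1[O:9][O:7][O:6][C@H:5]1C(C)(C)C`, is a five-membered ring of two carbons and three oxygens, with the chain of oxygens O6, O7 and O9 running from C5 to C4 and C5-C4 closing the ring. C5 carries a tert-butyl group and one hydrogen; C4 carries a methyl group and one hydrogen. Both ring carbons are drawn with a defined configuration.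

The product side holds two separate molecules, and each ring carbon stands in a different one. No bond forms between atoms that were apart; what is new on this side is two double bonds. C4 and O9 belong to acetaldehyde, `C[CH:4]=[O:9]`, where O9-C4 rises to a double bond and O9 is the carbonyl oxygen. C5, O6 and O7 belong to the carbonyl oxide, `CC(C)(C)/[CH:5]=[O+:6]/[O-:7]`, where C5-O6 rises to a double bond. O6 carries a formal positive charge and the terminal O7 a formal negative charge. The tert-butyl group and O7 are drawn on opposite sides of that double bond.

One set of geometries, optimised at B3LYP-D3(BJ)/def2-SVP, serves both levels; electronic energies in the gas phase are used throughout; by reaction energy is meant the difference between the separate, relaxed molecules of the two sides. This step's reaction energy is -3.9 kcal/mol at B3LYP/def2-SVP and 2.4 kcal/mol at B3LYP-D3(BJ)/def2-SVP: a shift of +6.3 kcal/mol; the reaction energy's sign turns between the two levels. For this class (31 counted steps), the median shift is +4.4 kcal/mol and eight of ten fall between +3.4 kcal/mol and +5.3 kcal/mol; among those counted, this step lies over that span. For a further step of this class, the class's rule gives its reaction energy at B3LYP-D3(BJ)/def2-SVP as the one at B3LYP/def2-SVP plus 4.4 kcal/mol, usually to within 1.0 kcal/mol, as far as that span reaches from the median; the margin is on the shift between the two levels alone, not on how accurate either level is. Worked on this step, -3.9 kcal/mol plus 4.4 kcal/mol makes 0.5 kcal/mol; the value computed at B3LYP-D3(BJ)/def2-SVP is 2.4 kcal/mol, 1.9 kcal/mol away, outside the margin.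

How often such an estimate holds was counted on some computed cases of the class; for further cases it may hold less often.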